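`COC(=O)[C:9]1=[C:3](c2ccco2)[O:4][C:1](=[O:7])[C:2]1=[O:5]`

Which groups sit on the reacting atoms? A methyl ester group stands on C9, and a furan ring, joined through the carbon next to its own oxygen, stands on C3, in the reaction as drawn: `COC(=O)[C:9]1=[C:3](c2ccco2)[O:4][C:1](=[O:7])[C:2]1=[O:5]>>COC(=O)[C:9]([C:3](c1ccco1)=[O:4])=[C:2]=[O:5].[C-:1]#[O+:7]`.

The step drawn here, read from left to right, is a loss of carbon monoxide from a furan-2,3-dione to an alpha-oxoketene.

What is the molecule on the left? The reactant `COC(=O)[C:9]1=[C:3](c2ccco2)[O:4][C:1](=[O:7])[C:2]1=[O:5]` carries, beside the furan, a five-membered ring of four carbons and one oxygen. C9 and C3 share the double bond of that ring. O4 links C3 to C1. C1 carries O7 as a carbonyl oxygen, and C2 carries O5 as a carbonyl oxygen. The two carbonyl carbons C1 and C2 are bonded directly to each other, and C2 is also bonded to C9.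

What stands on the right? There are two molecules. The first, `COC(=O)[C:9](=[C:2]=[O:5])[C:3](=[O:4])c1ccco1`, is an open chain apart from its furan ring: a ketone at C3, with O4 as the ketone oxygen, and a ketene unit that runs over C9, C2 and O5. The second, `[C-:1]#[O+:7]`, is carbon monoxide, drawn with a formal negative charge on C1 and a formal positive charge on O7.

Which bonds are gone, and which are new? O4-C1 breaks and C1-C2 breaks, and these are the two links that tie C1 to the ring. No pair of atoms that stood apart in the reactant is bonded on the product side.

Which bonds between neighbours change as drawn? C9-C3 drops to a single bond. C2-C9 rises to a double bond. O4-C3 rises to a double bond. C1-O7 rises to a triple bond.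

One set of geometries, optimised at B3LYP-D3(BJ)/def2-SVP, serves both levels; each reaction energy is taken between the separate, relaxed molecules of the two sides; all energies are electronic energies in the gas phase.

From B3LYP-D3(BJ)/def2-SVP to ωB97M-V/def2-TZVP this step's reaction energy goes from 23.8 kcal/mol to 14.4 kcal/mol: a shift of -9.4 kcal/mol.

Among the 350 steps counted for this class, shifts run from -8.7 kcal/mol to -6.3 kcal/mol in eight cases of ten, with a median of -8.0 kcal/mol; among those counted, this step lies under that span.

On a further step of the class, take 8.0 kcal/mol off the value at B3LYP-D3(BJ)/def2-SVP, and the result estimates its reaction energy at ωB97M-V/def2-TZVP, with a margin of 1.7 kcal/mol, that span's farthest reach from its median; the margin tells how well the one level can stand in for the other in this class, not how accurate either is.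

This step by the rule: 23.8 kcal/mol less 8.0 kcal/mol comes to 15.8 kcal/mol; the value computed at ωB97M-V/def2-TZVP is 14.4 kcal/mol; 1.4 kcal/mol apart, inside the margin; since the margin is the span's longer side, a step beyond the end nearer the median can still lie inside it.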